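The same two starting structures, the diene `C=C/C=C/C` and the aldehyde `O=CCC1OCCO1`, can join in four ways. With the reacting atoms labelled, the diene reads `C/[CH:2]=[CH:3]/[CH:4]=[CH2:8]`: C2 carries the methyl group and C8 is the methylene end. The aldehyde reads `C1COC(C[CH:1]=[O:6])O1`: C1 and O6 make up the carbonyl group, and one methylene group links C1 to a five-membered ring with two oxygen atoms. Each path makes two new bonds and closes a six-membered ring that holds O6. The two ortho paths run as `C/[CH:2]=[CH:3]/[CH:4]=[CH2:8].C1COC(C[CH:1]=[O:6])O1>>C[C@@H:2]1[CH:3]=[CH:4][CH2:8][O:6][C@@H:1]1CC1OCCO1`: C2-C1 forms and C8-O6 forms. The methyl group and the side chain then stand on neighbouring ring carbons. The two meta paths pair the ends the other way, as in `C/[CH:2]=[CH:3]/[CH:4]=[CH2:8].C1COC(C[CH:1]=[O:6])O1>>C[C@@H:2]1[CH:3]=[CH:4][CH2:8][C@@H:1](CC2OCCO2)[O:6]1`: C8-C1 forms and C2-O6 forms. C1 and C2 then flank the ring oxygen. On all four paths C3-C4 gains double-bond character, and C2-C3, C4-C8 and C1-O6 each drop to a single bond.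

Each pairing splits again by name, into an endo and an exo path. The endo ortho product `C[C@@H:2]1[CH:3]=[CH:4][CH2:8][O:6][C@@H:1]1CC1OCCO1` and the exo ortho product `C[C@H:2]1[CH:3]=[CH:4][CH2:8][O:6][C@@H:1]1CC1OCCO1` differ in the drawn configuration at C2. The exo meta product `C[C@@H:2]1[CH:3]=[CH:4][CH2:8][C@@H:1](CC2OCCO2)[O:6]1` and the endo meta product `C[C@@H:2]1[CH:3]=[CH:4][CH2:8][C@H:1](CC2OCCO2)[O:6]1` differ at C1. Two questions are open. What barrier does each of the four paths come to, and what sets their transition states apart?

At each transition state the reacting atoms form a ring of six atoms. The charges are IAO charges and the bond orders are of Wiberg's kind, in the IAO basis, at B3LYP-D3(BJ)/def2-SVP. How far have the new bonds come on each path, and what charge do the reacting ends carry there? On average the two forming bonds stand at 43% of their change in bond order at the transition state of the endo ortho path. The same saddle point has C2 with a charge of -0.13 e, C8 with a charge of -0.13 e and O6 with a charge of -0.45 e. Turning to the other pairing of ends, on average the two forming bonds stand at 40% of their change in bond order at the transition state of the exo meta path. This optimised structure has C8 with a charge of -0.29 e, C2 with a charge of 0.04 e and O6 with a charge of -0.47 e. Back on the ortho pairing, on average the two forming bonds stand at 43% of their change in bond order at the transition state of the exo ortho path. That saddle point has C2 with a charge of -0.15 e, C8 with a charge of -0.13 e and O6 with a charge of -0.44 e. For the fourth path, on average the two forming bonds stand at 41% of their change in bond order at the transition state of the endo meta path. Its saddle point has C8 with a charge of -0.29 e, C2 with a charge of 0.03 e and O6 with a charge of -0.48 e. As for the place of these structures along the path, the transition state is central in all four paths.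

How high is each barrier? Unless something else is named, barriers are counted from the separated molecules and given in electronic energy, in the gas phase, at ωB97M-V/def2-TZVP//B3LYP-D3(BJ)/def2-SVP. In the calculation, in rising order of the barrier in electronic energy above the separated molecules at ωB97M-V/def2-TZVP//B3LYP-D3(BJ)/def2-SVP in the gas phase: the endo meta path, 22.1 kcal/mol; the exo meta path, 24.0 kcal/mol; the endo ortho path, 25.6 kcal/mol, and the exo ortho path, 26.4 kcal/mol, about the same. Within the meta pairing, the endo meta path is favoured over the exo meta path, of the paths computed. For this pair, the barrier in electronic energy above the separated molecules at ωB97M-V/def2-TZVP//B3LYP-D3(BJ)/def2-SVP in the gas phase of the endo meta path lies 1.9 kcal/mol below that of the exo meta path. Among the endo paths, the barrier in electronic energy above the separated molecules at ωB97M-V/def2-TZVP//B3LYP-D3(BJ)/def2-SVP in the gas phase of the endo meta path lies 3.5 kcal/mol below that of the endo ortho path. The four paths span a range of 4.3 kcal/mol between the lowest and the highest value of the barrier in electronic energy above the separated molecules at ωB97M-V/def2-TZVP//B3LYP-D3(BJ)/def2-SVP in the gas phase in the series.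

How evenly do the two new bonds grow at each transition state? In rising order of the synchronicity at the transition state: the endo meta path, 0.81, and the exo meta path, 0.83, about the same; the endo ortho path, 0.90, and the exo ortho path, 0.93, about the same. As computed for the product side, in rising order of the reaction energy in electronic energy between the separate, relaxed molecules of the two sides at ωB97M-V/def2-TZVP//B3LYP-D3(BJ)/def2-SVP in the gas phase: the endo meta path, -29.9 kcal/mol; the exo meta path, -28.8 kcal/mol; the endo ortho path, -26.8 kcal/mol; the exo ortho path, -25.4 kcal/mol. Does the reaction energy go along with the barrier here? Among the four paths, in every pair that differs in both, the lower barrier in electronic energy above the separated molecules at ωB97M-V/def2-TZVP//B3LYP-D3(BJ)/def2-SVP in the gas phase goes with the lower reaction energy between the separate, relaxed molecules of the two sides. And the charge on O6 at the transition state? Among the four paths, in every pair that differs in both, the lower barrier in electronic energy above the separated molecules at ωB97M-V/def2-TZVP//B3LYP-D3(BJ)/def2-SVP in the gas phase goes with the more negative charge on O6 at the transition state; in two further pairs the barrier differs though that charge does not.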